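What the forecaster could see was limited to the two drawn molecules, the list of bonds that change, and the method and medium of the calculation; it had no geometry, no energy and no population analysis. The reaction itself is `c1ccc([CH:5]=[N+:1]=[N-:4])cc1.C[C:9]1=[CH:3]C(=O)OC1=O>>C[C@:9]12C(=O)OC(=O)[C@H:3]1[C@H:5](c1ccccc1)[N:1]=[N:4]2`. To fix the names, partner A is `[N-:4]=[N+:1]=[CH:5]c1ccccc1`, which bears N1, N4 and C5, and partner B is `C[C:9]1=[CH:3]C(=O)OC1=O`, which bears C3 and C9. Read off the drawings, C5 carries the phenyl ring and a hydrogen, N1 is the central nitrogen and N4 the terminal one. In the other molecule C9 carries the methyl group and C3 a hydrogen, and both belong to the five-membered anhydride ring. The C5-C3 bond forms and the N4-C9 bond forms, so a second five-membered ring is fused onto the anhydride in the product `C[C@@]12N=N[C@@H](c3ccccc3)[C@@H]1C(=O)OC2=O`.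

From these drawings the forecaster reasoned that the highest occupied orbital of the diazo compound has its main lobe on carbon. It thought that the anhydride would take up charge through its double bond. The forecaster judged C9 to be richer in electrons than C3 (probably a mistake, since the methyl group pushes pi density toward C3) and also less accessible, and it expected the two ends of the dipole to bind unevenly. The carbon-carbon contact was therefore expected to be the tighter one at the saddle point, and the nitrogen-carbon contact was expected to be the longer one. For the barrier, the forecaster argued that an acceptor of this kind should keep the climb small, and it thought that the phenyl group would help by polarizing the dipole. It assumed that the complex of the two molecules would lie somewhat below the free molecules, and it guessed the barrier from there. Finally the forecaster reasoned that two new single bonds gained for weaker pi bonds should release much energy, so that the saddle point should come early.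

The discussion now turns to the optimised saddle point, in which the reacting atoms form a ring of five atoms, and the path has a single stage. For the carbon-carbon contact the geometry has C5-C3 measuring 2.14 Å at the transition state. On this distance, the forecast of 2.20 Å for C5-C3 was 0.06 Å too long, which counts as a hit. The other contact appears with N4-C9 measuring 2.25 Å. The forecast of 2.50 Å for N4-C9 was 0.25 Å too long. For reference, the optimised product has C5-C3 measuring 1.55 Å at the product end of the path and N4-C9 measuring 1.52 Å.

How the electrons are distributed at this geometry needs a convention: charges are IAO charges and bond orders are Wiberg bond orders in the IAO basis, at B3LYP-D3(BJ)/def2-SVP. In these terms, the bond order of C5-C3 at the transition state, 0.39, is larger than that of N4-C9, 0.30. Between the two molecules, partner A has given up 0.20 e of charge at the transition state. On the atoms of the dipole, the analysis assigns a charge of -0.23 e on C5 at the reactant end of the path and a charge of -0.08 e on C5 at the transition state. The frontier orbitals can be set beside this transfer: the gap from the HOMO of partner B to the LUMO of partner A at B3LYP-D3(BJ)/def2-SVP, 6.5 eV, is larger than the gap from the HOMO of partner A to the LUMO of partner B at B3LYP-D3(BJ)/def2-SVP, 2.6 eV.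

The energies also need a convention, and barriers are counted from the complex of the two partners; unless something else is named they are given in electronic energy, in the gas phase, at ωB97M-V/def2-TZVP//B3LYP-D3(BJ)/def2-SVP. The path ends with a reaction energy in electronic energy between the minima at the two ends of the path at ωB97M-V/def2-TZVP//B3LYP-D3(BJ)/def2-SVP in the gas phase that comes to -23.2 kcal/mol. A decomposition at the saddle point is available, and in it the electronic distortion energy of partner A at B3LYP-D3(BJ)/def2-SVP in the gas phase, 20.8 kcal/mol, is larger than that of partner B, 9.3 kcal/mol. Against these costs stands an electronic interaction energy of -24.3 kcal/mol between the two distorted partners at the transition state at B3LYP-D3(BJ)/def2-SVP in the gas phase. Counted from the free molecules, the geometry level has a barrier in electronic energy above the separated molecules at B3LYP-D3(BJ)/def2-SVP in the gas phase that comes to 5.7 kcal/mol. From the complex, the calculation finds a barrier in electronic energy above the complex of the two partners at ωB97M-V/def2-TZVP//B3LYP-D3(BJ)/def2-SVP in the gas phase that comes to 17.3 kcal/mol. As to that height, the blind forecast of 12.0 kcal/mol for the barrier in electronic energy above the complex of the two partners at ωB97M-V/def2-TZVP//B3LYP-D3(BJ)/def2-SVP in the gas phase was 5.3 kcal/mol too low.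

There remains the place of the saddle point along the path. Expressed as progress, on average the two forming bonds stand at 37% of their change in bond order at the transition state. The same analysis yields a synchronicity of 0.88 at the transition state. The blind forecast that the transition state would be early holds: the transition state is early.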